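Read off the drawn structures, the two partners are `N[C:9](O)=[O:6]` and `[H]/[N:4]=[C:3](/C)N`. In the first, C9 carries an amino group and a hydroxyl group and is doubly bonded to O6. In the second, C3 carries a methyl group and an amino group and is doubly bonded to N4, which bears one hydrogen. The product `C[C:3]1(N)[O:6][C:9](N)(O)[NH:4]1` is a ring of four atoms as drawn, in which both carbons keep their substituents.

Two new bonds are needed: N4-C9 forms and C3-O6 forms. C9-O6 drops to a single bond, and C3-N4 drops to a single bond. At the saddle point the reacting atoms C3, N4, C9 and O6 form a ring of four atoms. The saddle point and the minima on both sides were optimised at B3LYP-D3(BJ)/def2-SVP in the gas phase; every other level enters as a single point on those structures.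

What remains open is a matter of numbers. How high is the barrier at the level of the geometries? What do the other levels give for the same step, and how far does each stand from the starting value?

A convention comes before any energy: unless something else is named, an energy here is an electronic energy at B3LYP-D3(BJ)/def2-SVP in the gas phase, and a barrier is counted from the separated molecules. For this ring closure the calculation gives a barrier of 38.8 kcal/mol in electronic energy above the separated molecules at B3LYP-D3(BJ)/def2-SVP in the gas phase. The next level yields a barrier of 41.2 kcal/mol in electronic energy above the separated molecules at M06-2X/def2-TZVP//B3LYP-D3(BJ)/def2-SVP in the gas phase. The remaining one returns a barrier of 38.9 kcal/mol in electronic energy above the separated molecules at ωB97M-V/def2-TZVP//B3LYP-D3(BJ)/def2-SVP in the gas phase.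

The shifts are taken in the same order of levels. Set against B3LYP-D3(BJ)/def2-SVP, M06-2X/def2-TZVP//B3LYP-D3(BJ)/def2-SVP raises the barrier, counted from the separated molecules, by 2.5 kcal/mol, both in electronic energy in the gas phase. Set against B3LYP-D3(BJ)/def2-SVP, ωB97M-V/def2-TZVP//B3LYP-D3(BJ)/def2-SVP moves the barrier, counted from the separated molecules, by 0.1 kcal/mol, which counts as about the same, both in electronic energy in the gas phase.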